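A: Begin with what the forecaster could see: the two structures, `C[O:3][CH:7](N)[CH2:9][N:4](C)O` and `COCC(N)N(C)O`, the four bonds that change, and the method to be used. It saw no energy, no distance and no bond order from the calculation.

B: And what do the structures themselves say?

A: The methoxy oxygen O3 sits on C7, which also carries the amino group. The nitrogen N4, bearing a methyl and a hydroxyl group, sits on the neighbouring methylene carbon C9. In the product the two have swapped carbons. C7-O3 breaks, C9-N4 breaks, C9-O3 forms, C7-N4 forms. The four reacting atoms make a ring of four atoms at the saddle point.

B: How did the forecaster get from that to a barrier?

A: The forecaster pictured a swap of two groups on adjacent carbons in a single motion, with both heteroatoms bridging the carbon-carbon bond. It reasoned that such a neutral four-centre exchange would be costly, with no cheaper stepwise route expected in the gas phase. The forecaster argued that the amino group on C7 should donate as the oxygen departs, and that this help should bring the barrier well down from that of a bare hydrocarbon shift.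

B: And the position of the saddle point?

A: The forecaster judged that reactant and product should be of comparable stability, so the transition state was expected to be central.

B: The forming bonds?

A: Both were expected to be long partial bonds. The forecaster thought that the carbon-nitrogen contact should be somewhat longer than the carbon-oxygen one, since it assumed the larger atom and the intrinsically longer bond would show there.

B: Then the geometry. What does N4 do on its way to C7?

A: The optimised saddle point has a C7-N4 distance of 2.44 Å at the transition state, against a C7-N4 distance of 1.48 Å at the product end of the path. The blind forecast of 2.10 Å for C7-N4 at the transition state was 0.34 Å too short.

B: And the oxygen toward C9?

A: There the structure shows a C9-O3 distance of 1.85 Å. On that contact, the forecast of 2.02 Å for C9-O3 was 0.17 Å too long.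

B: What of the two bonds being given up?

A: They stand at a C7-O3 distance of 2.17 Å and a C9-N4 distance of 2.07 Å. The vibration that carries the system over the top is a single imaginary frequency of 726i cm-1; within it, C9-O3 makes up 48% of the stretching of the four forming and breaking bonds in the imaginary mode, and C9-N4 makes up 40% of the stretching of the four forming and breaking bonds in the imaginary mode.

B: Lengths are one measure. How far have the bonds come electronically?

A: A convention is needed here: the bond orders are of Wiberg's kind, in the IAO basis and the charges are IAO charges, at B3LYP-D3(BJ)/def2-SVP. For the departing pair, C7-O3 stands at 82% of its change in bond order at the transition state, and C9-N4 stands at 66% of its change in bond order. For the arriving pair, C9-O3 stands at 42% of its change in bond order, and C7-N4 stands at 14% of its change in bond order.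

B: Does the sequence along the path say anything about C7?

A: Along the path C7-N4 lags behind C7-O3. Also, the path runs in one stage.

B: And over all four bonds?

A: On average the four forming and breaking bonds stand at 51% of their change in bond order at the transition state. As to where the saddle point lies, the blind forecast that the transition state would be central holds: this is a central transition state.

B: Now the energies. Under which convention?

A: For everything that comes now, the level is ωB97M-V/def2-TZVP//B3LYP-D3(BJ)/def2-SVP in the gas phase and the energies are given in electronic energy, unless something else is named; a barrier is counted from the minimum at the reactant end of the path. The two ends of the path are separated by a reaction energy of 0.2 kcal/mol in electronic energy between the minima at the two ends of the path at ωB97M-V/def2-TZVP//B3LYP-D3(BJ)/def2-SVP in the gas phase.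

B: How high is the climb?

A: The calculation finds a barrier of 86.4 kcal/mol in electronic energy above the minimum at the reactant end of the path at ωB97M-V/def2-TZVP//B3LYP-D3(BJ)/def2-SVP in the gas phase. The blind forecast of 48.0 kcal/mol for the barrier in electronic energy above the minimum at the reactant end of the path at ωB97M-V/def2-TZVP//B3LYP-D3(BJ)/def2-SVP in the gas phase was 38.4 kcal/mol too low.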